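Groups at the reacting atoms, read straight off `CC(C)/[CH:8]=[S+:9]/[O-:7].FC(F)(F)[C:4]#[CH:1]>>CC(C)[C@H:8]1[S:9][O:7][C:4](C(F)(F)F)=[CH:1]1`: C8 carries an isopropyl group and one hydrogen, C4 carries a trifluoromethyl group, and C1 carries one hydrogen and nothing else. The step drawn here, read from left to right, is a 1,3-dipolar cycloaddition of a sulfine (a thiocarbonyl oxide) to an alkyne.

Now the partners one at a time, so that I can redraw them from memory. The sulfine `CC(C)/[CH:8]=[S+:9]/[O-:7]` offers a three-atom chain: C8, S9, O7. C8 is doubly bonded to S9, S9 is singly bonded to O7, and the drawing puts a formal plus charge on S9 and a formal minus charge on O7. S9 and O7 bear no further group. The isopropyl group joins C8 through a carbon that holds two methyl groups and one hydrogen, so that branch point stands right next to a reacting atom. The alkyne `[CH:1]#[C:4]C(F)(F)F` offers two reacting atoms, C1 and C4, joined by a triple bond. C1 is the terminal carbon. The three fluorines sit on the carbon attached to C4, so that carbon is also right next to a reacting atom.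

Next, the bonds. Two new bonds join the ends of the chain to the two alkyne carbons. C8-C1 forms, linking the carbon end of the sulfine to the terminal alkyne carbon. O7-C4 forms, linking the oxygen end to the alkyne carbon that bears the trifluoromethyl group. No bond breaks outright. C8-S9 drops to a single bond, and C1-C4 drops from a triple to a double bond. The formal charges on S9 and O7 are gone in the product `CC(C)[C@@H]1C=C(C(F)(F)F)OS1`, which is neutral as drawn.

Walking round the product ring gives C8, S9, O7, C4, C1 and back to C8: five atoms, with C1-C4 as the one double bond. C8 keeps its isopropyl group and its hydrogen, and with S9 and C1 it now holds four different substituents, drawn as one configuration. C4 keeps its trifluoromethyl group, and C1 keeps its hydrogen.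

At the saddle point the reacting atoms form a ring of five atoms.

How far a bond has come means the share that it has made of its change in Wiberg bond order between the path's two ends; energies are electronic, at B3LYP-D3(BJ)/def2-SVP, in the gas phase, counted from the complex of the two partners. This step's barrier is 13.1 kcal/mol and its reaction energy -66.6 kcal/mol. The saddle point has C8-C1 at 2.23 Å (bond order 0.33) and O7-C4 at 2.15 Å (bond order 0.28). At the saddle point the two forming bonds have come 28% of their way on the mean; its class, 405 steps computed alike, has a median of 30%, with eight of ten from 28% to 31%: this step lies at the lower edge of that span, within a point of its end. Up to a reaction energy of -57.5 kcal/mol, their median, these steps make up the more downhill half, with saddle points at a median of 29%; the other half at 30%: within a point of each other: in this class the two halves do not part; this step is of the more downhill half. Three classes computed alike, in the order of their median reaction energies, each with that median and with the median of how far the bonds have come at its saddle points: this step's own class, 405 steps: -57.5 kcal/mol, 30%; 32 steps of the kind a cycloreversion of a primary ozonide to a carbonyl oxide and a carbonyl compound: -10.1 kcal/mol, 54%; 34 steps of the kind a [2+2] cycloreversion of a beta-lactam to an alkene and an isocyanate: +13.8 kcal/mol, 66%. Within 2 points of the median of this step's class: there lie eight of ten or more of its steps, and so much a next step of the class has to allow for. Oxidised sulfur needs a larger basis than def2-SVP. On the same geometries the more reliable ωB97M-V/def2-TZVP gives this step a barrier of 20.5 kcal/mol and a reaction energy of -56.2 kcal/mol. At ωB97M-V/def2-TZVP the median reaction energy for this step's class would be about -50 kcal/mol in place of -57.5 kcal/mol.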